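How far along its path does the saddle point lie in the addition of tert-butyl diazomethane to methyl vinyl sulfide, and does this step go with its class? The ring of atoms in which the bonds change is read from the reaction as drawn, `CC(C)(C)[CH:5]=[N+:8]=[N-:7].CS[CH:1]=[CH2:3]>>CS[C@H:1]1[C@@H:5](C(C)(C)C)[N:8]=[N:7][CH2:3]1`: at the saddle point it has five atoms, running C5, N8, N7, C3, C1. The step drawn here, read from left to right, is a 1,3-dipolar cycloaddition of a diazo compound to an alkene. The diazo compound is `CC(C)(C)[CH:5]=[N+:8]=[N-:7]`. C5 is its carbon end: it carries one hydrogen and a tert-butyl group, whose quaternary carbon stands directly on C5, and it is double-bonded to N8. N8 is the middle nitrogen and bears the formal positive charge; N7 is the terminal nitrogen and bears the formal negative charge, with no substituent on it. The alkene is `CS[CH:1]=[CH2:3]`. C1 carries one hydrogen and a sulfur atom, and that sulfur carries a methyl group; C3 is the unsubstituted methylene end. The product as drawn is `CS[C@H:1]1[C@@H:5](C(C)(C)C)[N:8]=[N:7][CH2:3]1`, a five-membered ring with two neighbouring nitrogens and three carbons. Two bonds form. C5-C1 is a new bond between the two substituted carbons, so the tert-butyl group and the methylthio group end up on neighbouring ring atoms. N7-C3 is the other new bond, and it joins the terminal nitrogen to the methylene end, which becomes a ring methylene. C5-N8 drops to a single bond, and C1-C3 drops to a single bond. N8-N7 is drawn as a double bond on both sides of the arrow, and the formal charges of the diazo group are gone from the product. No atom is lost: every atom of both partners stands in the product, and no bond is drawn as breaking. C5 and C1 are drawn as stereocentres in the product, each with one hydrogen, while N8 and N7 carry only ring bonds. Counted from the complex of the two partners, the energies are electronic, at B3LYP-D3(BJ)/def2-SVP in the gas phase; how far a bond has come is measured by the share made of its change in Wiberg bond order from end to end of the path. This step's barrier is 21.3 kcal/mol and its reaction energy -24.1 kcal/mol. The saddle point has C5-C1 at 2.30 Å (bond order 0.36) and N7-C3 at 2.17 Å (bond order 0.36). There the two forming bonds have come 37% of their way on the mean; in its class, 657 steps computed alike, the median is 34% and eight of ten lie between 27% and 39%: this step lies inside that span. Halved at the median of their reaction energies, -23.3 kcal/mol, these steps show a median of 32% at the saddle points of the more downhill half and of 37% in the other half: in this class the bonds have come less far at the saddle points of the more downhill steps; this step is of the more downhill half. Three classes computed alike, in the order of their median reaction energies, each with that median and with the median of how far the bonds have come at its saddle points: 45 steps of the kind an addition of a singlet carbene to an alkyne (a cyclopropene forms): -66.8 kcal/mol, 26%; this step's own class, 657 steps: -23.3 kcal/mol, 34%; 128 steps of the kind a loss of dihydrogen from a five-membered ring (a 1,4-elimination across the ring): +10.1 kcal/mol, 47%. A next step of this step's class has 7 points to allow for around the class's median: eight of ten or more of its steps keep within that; less far the more downhill that next step is. This step's reaction energy is better taken from ωB97M-V/def2-TZVP, which on the same geometries gives -31.2 kcal/mol. At ωB97M-V/def2-TZVP the median reaction energy for this step's class would be about -31 kcal/mol in place of -23.3 kcal/mol.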